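`N#CC[N:6]=[N+:5]=[N-:3].Clc1cccc([C:2]#[CH:9])c1`

When the cyanomethyl group on N6 of an azide is exchanged for a trimethylsilyl group, what happens to the barrier of its ring closure with an aryl alkyne, and what at the transition state goes with that change?

The cyanomethyl member is drawn as `N#CC[N:6]=[N+:5]=[N-:3].Clc1cccc([C:2]#[CH:9])c1>>N#CC[n:6]1[n:5][n:3][cH:9][c:2]1-c1cccc(Cl)c1`. The trimethylsilyl member starts from the azide `C[Si](C)(C)[N:6]=[N+:5]=[N-:3]` and the same alkyne, `Clc1cccc([C:2]#[CH:9])c1`, and ends at `C[Si](C)(C)[n:6]1[n:5][n:3][cH:9][c:2]1-c1cccc(Cl)c1`. In both reactions two bonds form, N6-C2 and N3-C9, so a five-membered ring closes, with N5 lying between N6 and N3. C2-C9, the triple bond of the alkyne, ends up as a bond of that ring. The group that changes stands directly on N6, an atom that gains a bond in this step. The two reactions differ in nothing else.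

That leaves three questions. How high is the barrier with each group? What do the two new bonds look like at each transition state? Where does the charge sit on the reacting atoms?

The setting, unless another is named: electronic energy, ωB97M-V/def2-TZVP//B3LYP-D3(BJ)/def2-SVP, the gas phase, with a barrier measured from the separated molecules. In the calculation, going from the cyanomethyl member to the trimethylsilyl member raises the barrier in electronic energy above the separated molecules at ωB97M-V/def2-TZVP//B3LYP-D3(BJ)/def2-SVP in the gas phase by 2.7 kcal/mol, from 17.4 kcal/mol to 20.1 kcal/mol. For comparison, the barrier in electronic energy above the separated molecules at B3LYP-D3(BJ)/def2-SVP in the gas phase for the cyanomethyl member, 11.5 kcal/mol, is lower than that for the trimethylsilyl member, 13.5 kcal/mol.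

Now the transition states. The charges are IAO charges and the bond orders are of Wiberg's kind, in the IAO basis, at B3LYP-D3(BJ)/def2-SVP. As for the place on the path, the transition state is early in both members.

Begin with the new bond at the atom that carries the group, N6-C2. The optimised structures show that N6-C2 at the transition state of the trimethylsilyl member, 2.21 Å, is shorter than that bond at the transition state of the cyanomethyl member, 2.25 Å. The other new bond, N3-C9, lies at the opposite end of the azide, two bonds away from N6. For this bond, N3-C9 at the transition state of the trimethylsilyl member, 2.06 Å, is shorter than that bond at the transition state of the cyanomethyl member, 2.12 Å. Within a single structure the two distances compare as well: N6-C2 at the transition state of the cyanomethyl member, 2.25 Å, is longer than N3-C9, 2.12 Å, and N6-C2 at the transition state of the trimethylsilyl member, 2.21 Å, is longer than N3-C9, 2.06 Å.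

Where does the step end? In the computed energies, the reaction energy in electronic energy between the separate, relaxed molecules of the two sides at ωB97M-V/def2-TZVP//B3LYP-D3(BJ)/def2-SVP in the gas phase for the trimethylsilyl member, -66.5 kcal/mol, is higher than that for the cyanomethyl member, -73.2 kcal/mol.

Then the charges at the transition state, beginning with the alkyne carbons. Here the two members are about the same in the charge on C2 and the charge on C9, all at the transition state. The azide nitrogens remain. On N6, the atom bearing the group, the charge on N6 at the transition state of the cyanomethyl member, -0.22 e, is more positive than that at the transition state of the trimethylsilyl member, -0.44 e. At the other end of the azide, the charge on N3 at the transition state of the trimethylsilyl member, -0.19 e, is more negative than that at the transition state of the cyanomethyl member, -0.12 e.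

Does the charge on N3 go along with the barrier in this pair?

In this pair the lower barrier in electronic energy above the separated molecules at ωB97M-V/def2-TZVP//B3LYP-D3(BJ)/def2-SVP in the gas phase goes with the less negative charge on N3 at the transition state.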